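`O=C(N1CC[CH:2](CC1)[N:8]1[CH2:9][CH2:5][CH2:4][C@@H:6]([CH2:1]1)[N:3]([CH2:7]c1ccccc1)C(C1CC1)=O)c1c(cccc1C)C`

You are looking at a chain of rings. A dimethylphenyl ring carries a carbonyl group, with both methyl groups beside it, and that carbonyl sits on the nitrogen of a first piperidine. The carbon across that ring, C2, is bonded to N8 of a second piperidine.

`O=C(N1CC[CH:2](CC1)[N:8]1[CH2:9][CH2:5][CH2:4][C@@H:6]([CH2:1]1)[N:3]([CH2:7]c1ccccc1)C(C1CC1)=O)c1c(cccc1C)C`

Follow the second ring atom by atom: N8, C1, C6, C4, C5, C9, and back to N8. This is the part that moves.

No bond forms or breaks: this is a piperidine ring moving out of its chair.

Now look at what the ring carries. N8 holds the first piperidine through C2. C6 is a stereocentre and holds N3, and N3 bears a cyclopropanecarbonyl group and a benzyl group, whose methylene is C7. C1 lies between these 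
two substituted ring atoms.

Both geometries and energies were taken from OrbMol v2, which is a neural network potential.

The drawing gives you the atoms and leaves the shape open, so ask it some questions. How do the groups on C6 and N8 stand at the outset, axial or equatorial? N3 on C6 is equatorial and C2 on N8 is equatorial in the starting chair. Where does the ring go from there? The two minima are a chair and a boat-like form. How deep is the pucker at each point? The ring's puckering amplitude is 0.60 Å in the chair, 0.62 Å at the transition state and 0.79 Å in the boat-like form. What does N8 do along the way? At the transition state the sum of the three bond angles at N8 comes to 333°; it is about 330° in the chair and about 335° in the boat-like form. And what does the amide arm on C6 do meanwhile? A turn about C6-N3 comes with the motion.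

The potential was trained to match ωB97M-V/def2-TZVPD.

Now turn to the energies, and take them in order along the path.

Gas-phase electronic energy is meant, counted from the starting minimum, unless noted.

You pay a climb of 12.1 kcal/mol in electronic energy to the saddle point, and the same step costs a barrier of 11.8 kcal/mol in free energy at 298 K, low modes treated after Grimme.

The barrier is that of a single initial conformer.

What about the far side of the saddle? The end lies 7.4 kcal/mol above the start in electronic energy. In free energy at 298 K the end lies at 7.1 kcal/mol against the start. The molecule then faces a return barrier of 4.7 kcal/mol in electronic energy. Where does this walk stop?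

The opposite chair lies beyond this step and was not calculated.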